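The 3-chlorophenyl member: `Clc1cccc([C:2](/[CH:6]=[CH:9]\[CH:7]=[CH2:3])=[CH2:4])c1>>Clc1cccc([C:2]2=[CH:6][CH:9]=[CH:7][CH2:3][CH2:4]2)c1`

The phenoxy member: `c1ccc(O[C:2](/[CH:6]=[CH:9]\[CH:7]=[CH2:3])=[CH2:4])cc1>>c1ccc(O[C:2]2=[CH:6][CH:9]=[CH:7][CH2:3][CH2:4]2)cc1`

The two reactions drawn here belong to one class: read from left to right, each is a 6 pi electrocyclic ring closure.

Same in both: an open six-carbon chain with three double bonds, running C4, C2, C6, C9, C7, C3, with a methylene carbon at each end. The new bond is C3-C4, joining those two ends, and no bond breaks. C2-C4, C6-C9 and C3-C7 each drop to a single bond. C2-C6 and C7-C9 each rise to a double bond.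

One thing differs: the group on C2. In the 3-chlorophenyl member, a ring carbon of the benzene ring is bonded straight to C2, and the chlorine stands meta to that attachment. In the phenoxy member, an oxygen is bonded to C2, and that oxygen carries an unsubstituted phenyl ring. Either way, the group sits on an inner atom of the chain, next to C4, one of the two atoms of the new bond.

Each product is a cyclohexadiene, a six-membered carbon ring with two conjugated double bonds. Going round the ring: C2, C6, C9, C7, C3, C4. C3 and C4 are its methylene carbons, and the group stays on the alkene carbon C2.

The numbers compared are electronic energies in the gas phase; a barrier means, for both members, the height above the reactant at its lowest located minimum; no lower barrier is named where the two lie within 1.0 kcal/mol; each structure is the one optimised at B3LYP-D3(BJ)/def2-SVP, whatever the level of its energy.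

The 3-chlorophenyl member's barrier stands at 24.1 kcal/mol and the phenoxy member's at 26.9 kcal/mol at B3LYP-D3(BJ)/def2-SVP: the two lie 2.8 kcal/mol apart, and the 3-chlorophenyl member has the lower barrier.

At ωB97M-V/def2-TZVP the calculation gives 27.1 kcal/mol for the 3-chlorophenyl member and 29.3 kcal/mol for the phenoxy member, a gap of 2.2 kcal/mol with the 3-chlorophenyl member as the lower.

Going from B3LYP-D3(BJ)/def2-SVP to ωB97M-V/def2-TZVP, the barrier of the 3-chlorophenyl member moves by +3.0 kcal/mol, that of the phenoxy member by +2.4 kcal/mol; taken as the phenoxy member's barrier less the 3-chlorophenyl member's, the gap is +2.8 kcal/mol at B3LYP-D3(BJ)/def2-SVP and +2.2 kcal/mol at ωB97M-V/def2-TZVP, a move of 0.6 kcal/mol.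

Among 108 counted pairs that 88 reactions of the class form, a gap moves by 0.7 kcal/mol in the median where a barrier moves by 2.4 kcal/mol (sizes alone), and by 1.4 kcal/mol or less in eight pairs of ten; the order that is called at B3LYP-D3(BJ)/def2-SVP, in 74 pairs, stands at ωB97M-V/def2-TZVP in 47, is turned round in none and is too close to call in 27; this pair is one of those counted.

As for a further pair of this class, the gap at ωB97M-V/def2-TZVP is estimated as the gap at B3LYP-D3(BJ)/def2-SVP, plus or minus 1.4 kcal/mol in eight cases of ten; the barriers themselves move at least twice as far: 2.4 kcal/mol in the median against 0.7 kcal/mol; the 1.4 kcal/mol comes from the spread of the gaps' moves and says nothing of the error of either level.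

For this pair the gap's move is 0.6 kcal/mol: within the 1.4 kcal/mol that covers eight cases of ten; the order of the two holds, with the 3-chlorophenyl member the lower at B3LYP-D3(BJ)/def2-SVP as at ωB97M-V/def2-TZVP.

How often such an estimate holds was counted on some computed cases of the class; for further cases it may hold less often.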